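`N[CH:8]=[CH2:3].C#[CH:1]`

I start from the drawing. The amino group sits on C8. C3 is the other end of that double bond, a bare methylene end. In the alkyne, C1 is a triple-bonded carbon, and it carries H1. The reaction as drawn is `N[CH:8]=[CH2:3].C#[CH:1]>>C#[C:1][CH2:3][CH2:8]N`.

I read off the changes. C3-C1 forms. C8-H1 forms. C1-H1 breaks. C8-C3 drops to a single bond. So two bonds form and one breaks. H1 has to travel from C1 to C8, and the reacting atoms form a ring of four atoms at the transition state. I commit to that much.

Now what one would expect from these structures. The forecaster reasoned that a four-centre ring with a bridging hydrogen would be costly. It thought the amino group would let C8 carry positive charge, and it expected polarity to ease the cost. The forecaster guessed a figure for the barrier on those grounds. The forecaster argued that C1-H1 would have to stretch before H1 could bond to C8, so it expected C1-H1 to change before C8-H1. It pictured a path in two stages, with hydrogen transfer and then carbon-carbon closure. The forecaster judged that the four-centre arrangement would keep the transition state central.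

I turn to the calculation. Unless something else is named, an energy here is an electronic energy at B3LYP-D3(BJ)/def2-SVP in the gas phase, and a barrier is counted from the complex of the two partners. The bond orders are of Wiberg's kind, in the IAO basis and the charges are IAO charges.

With H1 and C1 in view, 2% into the stretch of the path in which the bonds change, the electronic energy at B3LYP-D3(BJ)/def2-SVP in the gas phase stands at 32.9 kcal/mol above the complex of the two partners; C8-H1 is 2.20 Å long (bond order 0.01), C3-C1 is 2.57 Å long (0.02), C1-H1 is 1.09 Å long (0.80).

Where does the transition state lie on this stretch? The transition state comes at 51% of the stretch of the path in which the bonds change. I return to C1 and H1, now with C8 and C3 beside them: 51% into the stretch of the path in which the bonds change, the electronic energy at B3LYP-D3(BJ)/def2-SVP in the gas phase stands at 89.4 kcal/mol above the complex of the two partners; C8-H1 is 1.34 Å long (bond order 0.37), C3-C1 is 2.24 Å long (0.30), C1-H1 is 1.73 Å long (0.10). On its position, the blind forecast that the transition state would be central holds: the three forming and breaking bonds have made 52% of their change in bond order at the transition state, on average: by that measure (under 40% early, over 60% late) it is central; where it lies on the way, in per cent of the stretch, is another measure.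

Do the bonds change together or one after the other? Along the path C1-H1 changes before C3-C1. I want the midpoints of those two bonds. C1-H1 reaches half of its change at 36% of the stretch of the path in which the bonds change, and C3-C1 reaches half of its change at 59% of that stretch. Now C1-H1 and C8-H1: the blind forecast that C1-H1 would change before C8-H1 along the path has the numbers leaning for it: the bond orders at the transition state put C1-H1 ahead, though it does not lead by enough on every measure for a firm call. The forecast that the path would run in two stages does not hold: the path runs in one stage.

How high is the climb? The calculation gives a 90.3 kcal/mol barrier in electronic energy above the complex of the two partners at ωB97M-V/def2-TZVP//B3LYP-D3(BJ)/def2-SVP in the gas phase. The path's own barrier is an 89.4 kcal/mol barrier in electronic energy above the complex of the two partners at B3LYP-D3(BJ)/def2-SVP in the gas phase. The blind forecast of 40.0 kcal/mol for the barrier in electronic energy above the complex of the two partners at B3LYP-D3(BJ)/def2-SVP in the gas phase lies 49.4 kcal/mol under the calculated value.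

At 51% of the stretch of the path in which the bonds change the path is not yet at its end: the energy there lies 108.8 kcal/mol above the minimum at the product end of the path. The step as a whole has a reaction energy of -19.4 kcal/mol in electronic energy between the minima at the two ends of the path at B3LYP-D3(BJ)/def2-SVP in the gas phase.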